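A: Start on the ring of the reactant, `CO[C:6]1=[CH:5][C:4](=O)[C@@H:7]1[Si](C)(C)C`. The ring counts four atoms, all carbon. C4 carries the carbonyl oxygen. C7 carries the trimethylsilyl group and one hydrogen. C6 carries the methoxy group, and C5 sits between C4 and C6 with one hydrogen of its own.

B: Show the other side of the arrow, with the labels.

A: The whole step is `CO[C:6]1=[CH:5][C:4](=O)[C@@H:7]1[Si](C)(C)C>>CO/[C:6]([CH:5]=[C:4]=O)=[CH:7]\[Si](C)(C)C`.

B: Then name the bonds that the drawing changes.

A: C4-C7 breaks, and that opens the ring. C4-C5 rises to a double bond, C6-C7 rises to a double bond, and C5-C6 drops to a single bond.

B: Now the groups on the open chain.

A: The methoxy group stays on C6 and the trimethylsilyl group stays on C7. C4 keeps its oxygen, and in `CO/[C:6]([CH:5]=[C:4]=O)=[CH:7]\[Si](C)(C)C` its one carbon neighbour is C5. The chain runs from C7 through C6 and C5 to C4. The step drawn here, read from left to right, is an electrocyclic ring opening of a cyclobutenone to a vinylketene.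

B: What do the numbers along the path rest on?

A: The level here is B3LYP-D3(BJ)/def2-SVP in the gas phase and the kind of energy electronic energy, save where another is named; a barrier is measured from the minimum at the reactant end of the path, and the bond orders are of Wiberg's kind, in the IAO basis.

B: How long is C4-C7 at the reactant side of the stretch, and where does the energy stand there?

A: In the calculation, once 2% of the stretch of the path in which the bonds change lies behind, the electronic energy at B3LYP-D3(BJ)/def2-SVP in the gas phase has come to 8.6 kcal/mol above the minimum at the reactant end of the path; C4-C7 measures 1.65 Å (bond order 0.85).

B: C4-C7 is the bond drawn as breaking. Where on the stretch does it reach the middle of its change?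

A: C4-C7 has made half of its change by 55% of the stretch of the path in which the bonds change.

B: Where does the transition state lie?

A: The transition state comes at 61% of that stretch.

B: How far has the bond change come there?

A: Judged by how far the bond change has come at the transition state, 60% (under 40% early, over 60% late), the transition state is central; the per cent of the stretch says where it lies on the way, which is another measure. The path runs in one stage.

B: How high is that transition state?

A: The climb comes out as a barrier in electronic energy above the minimum at the reactant end of the path at B3LYP-D3(BJ)/def2-SVP in the gas phase that comes to 22.9 kcal/mol. Beside it stands a barrier in electronic energy above the minimum at the reactant end of the path at ωB97M-V/def2-TZVP//B3LYP-D3(BJ)/def2-SVP in the gas phase that comes to 26.1 kcal/mol.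

B: Stay with C4-C7. What remains of that bond at the closing point of the stretch?

A: On the computed path, once 100% of the stretch of the path in which the bonds change lies behind, the electronic energy at B3LYP-D3(BJ)/def2-SVP in the gas phase has come to 15.4 kcal/mol above the minimum at the reactant end of the path; C4-C7 measures 2.57 Å (bond order 0.09). From the point at 100% of that stretch the energy has 10.1 kcal/mol yet to fall to the minimum at the product end of the path. The step has a reaction energy in electronic energy between the minima at the two ends of the path at B3LYP-D3(BJ)/def2-SVP in the gas phase that comes to 5.3 kcal/mol.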